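A: Start at the reactant end, with every bond as drawn in `C[CH:4]([OH:1])[O:7][C:5](=O)O`. C4 carries a methyl group, a hydrogen, the hydroxyl oxygen O1 and the ester oxygen O7. O7 links C4 to C5, the carbonyl carbon of the carbonic acid part.

B: And the products?

A: `C[CH:4]=[O:7]` and `O=[C:5](O)[OH:1]`. The whole hydroxyl group goes over from C4 to C5. In bond terms, C5-O1 forms, C5-O7 breaks, C4-O1 breaks, and C4-O7 rises to a double bond.

B: Then O1, C4, O7 and C5 are the reacting atoms. What do they make at the saddle point?

A: A ring of four atoms. O1 and O7 both sit on C4, and O7 already holds C5, so the new bond closes that ring.

B: My questions, then. How high is the barrier? Where on the path does the transition state lie? How do the three single bonds stand on each side of it?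

A: Two conventions, so that the values can be read. For the energies, barriers are counted from the minimum at the reactant end of the path; unless something else is named they are given in electronic energy, in the gas phase, at B3LYP-D3(BJ)/def2-SVP. For the bonds, the bond orders are of Wiberg's kind, in the IAO basis.

B: Take a point on the reactant side. I want the distance between O1 and C5, and the state of the two bonds that must go.

A: The calculation finds that at 25% of the stretch of the path in which the bonds change the electronic energy at B3LYP-D3(BJ)/def2-SVP in the gas phase is 29.3 kcal/mol above the minimum at the reactant end of the path, with C5-O1 at 1.92 Å (bond order 0.19), C5-O7 at 1.47 Å (0.84), C4-O1 at 1.46 Å (0.91).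

B: Now the saddle point itself. Where is it?

A: On the same scale, the transition state lies at 57% of the stretch of the path in which the bonds change. As for its character, judged by how far the bond changes have come, the transition state is central.

B: Is there any resting place along the way, an intermediate with O1 bound to both carbons?

A: In the calculation the path runs in one stage.

B: Then the height of the top.

A: The four-membered arrangement costs a barrier of 53.8 kcal/mol in electronic energy above the minimum at the reactant end of the path at B3LYP-D3(BJ)/def2-SVP in the gas phase.

B: Does a second functional with a bigger basis, on the same geometries, give another value?

A: That check yields a barrier of 53.8 kcal/mol in electronic energy above the minimum at the reactant end of the path at ωB97M-V/def2-TZVP//B3LYP-D3(BJ)/def2-SVP in the gas phase.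

B: Go on to the product side. Look at the same three bonds again, now that acetaldehyde and carbonic acid are taking shape. What holds C4 and C5 to their old oxygens there, and what holds O1 to C5?

A: On the way to the products, at 75% of the stretch of the path in which the bonds change the electronic energy at B3LYP-D3(BJ)/def2-SVP in the gas phase is 42.4 kcal/mol above the minimum at the reactant end of the path, with C5-O1 at 1.47 Å (bond order 0.83), C5-O7 at 1.98 Å (0.15), C4-O1 at 1.91 Å (0.24).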